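`COC(=O)[CH:8]=[N+:2]=[N-:9].COC[C:5]#[C:4]C`

Let's begin with the ring on the board: five atoms, C8, N2, N9, C4 and C5, and the bonds we want to talk about today lie along its edge. We write the whole step out so that everyone can see it: `COC(=O)[CH:8]=[N+:2]=[N-:9].COC[C:5]#[C:4]C>>COC[C:5]1=[C:4](C)[N:9]=[N:2][C@@H:8]1C(=O)OC`. The step drawn here, read from left to right, is a 1,3-dipolar cycloaddition of a diazo compound to an alkyne.

Now we read the left side. The diazo compound `COC(=O)[CH:8]=[N+:2]=[N-:9]` is a chain of C8, N2 and N9, with the ester group and one hydrogen on C8; N2 bears the formal positive charge and N9 the formal negative one. The alkyne `C[C:4]#[C:5]COC` has C5 and C4 joined by a triple bond, with the methoxymethyl group on C5 and a methyl group on C4.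

On the right, `COC[C:5]1=[C:4](C)[N:9]=[N:2][C@@H:8]1C(=O)OC` is a ring of five atoms with two double bonds and no formal charges. Two bonds form, C8-C5 and N9-C4, and these close the ring. C8-N2 drops to a single bond, and C5-C4 becomes a double bond. C8 keeps its hydrogen and its ester group, and as drawn it is a stereocentre.

The board gives us the bonds. It gives us no energies, and for those we turn to the calculation. From here on, energies are given in electronic energy at B3LYP-D3(BJ)/def2-SVP in the gas phase and a barrier is counted from the complex of the two partners, unless something else is named. The bond orders are of Wiberg's kind, in the IAO basis. The path has a single stage.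

We put our fingers on the two gaps, C8-C5 and N9-C4: 2% of the way along the stretch of the path in which the bonds change, the electronic energy at B3LYP-D3(BJ)/def2-SVP in the gas phase lies 15.9 kcal/mol above the complex of the two partners; C8-C5 measures 2.61 Å (bond order 0.06), N9-C4 measures 2.57 Å (0.06).

Where does the transition state lie? The transition state comes at 34% of the stretch of the path in which the bonds change.

How high does that saddle point stand? The calculation gives a barrier of 24.1 kcal/mol above the complex of the two partners, in electronic energy at B3LYP-D3(BJ)/def2-SVP in the gas phase. Beside it stands a barrier of 25.9 kcal/mol above the complex of the two partners, in electronic energy at ωB97M-V/def2-TZVP//B3LYP-D3(BJ)/def2-SVP in the gas phase.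

C8, N9, C4 and C5 carry the two forming bonds. How far have they come at the transition state? The two forming bonds have made 28% of their change in bond order at the transition state, on average: by that measure (under 40% early, over 60% late) it is early; where it lies on the way, in per cent of the stretch, is another measure.

The carbonyl group on C8 is s-trans at the transition state, with its oxygen on the side of its bond to C8 away from the double bond C8-N2.

We move on and look once more at C8-C5 and N9-C4: 76% of the way along the stretch of the path in which the bonds change, the electronic energy at B3LYP-D3(BJ)/def2-SVP in the gas phase lies 2.4 kcal/mol below the complex of the two partners; C8-C5 measures 1.78 Å (bond order 0.82), N9-C4 measures 1.79 Å (0.79). From the point at 76% of that stretch the energy has 35.9 kcal/mol yet to fall to the minimum at the product end of the path. In the calculation the step has a reaction energy that comes to -38.3 kcal/mol between the minima at the two ends of the path, in electronic energy at B3LYP-D3(BJ)/def2-SVP in the gas phase.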